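How high is the barrier for this turn? Begin with the drawing, and hold the answer back for a moment.

`O(c1[cH:9][c:4]([c:7](cc1)[O:2]C)-[c:6]1[n:3](nc([cH:5]1)-c1ccc(cc1)Cl)-[c:10]1ccccc1)C`

The moving part is the bond C4-C6, which joins a six-membered ring with its methoxy groups to a five-membered ring that holds N3. The motion is a turn around the bond that joins two aromatic rings, through the plane. Of the four atoms beside the axis, C7 bears a methoxy group, C9 bears a hydrogen, N3 bears an aryl ring and C5 bears a hydrogen. Going through the plane brings C7 past C5 and C9 past N3. Energies and coordinates come from OrbMol v2, a neural network potential.

The forecaster, with only the drawing in hand, judged this flat form the kinder of the two, because the methoxy oxygen O2 sat beside H5 while the small H9 pointed toward the phenyl group on N3. The forecaster took the contact between O2 and H5 for mildly attractive, provided the methyl group pointed away, and counted a little gain in conjugation between the rings. The main cost, in this view, was H9 pressing on C10, the first carbon of that phenyl group. That ring could ease most of this by turning toward perpendicular, and the wide outer angles of a five-membered ring helped keep the groups apart. Against this, the forecaster noted, the flat form gave up the offset face-to-face contact between the two neighbouring aryl rings that stabilised the start in the gas phase. The forecast was therefore a barrier above that of a simple aryl-azole pair and far below that of a truly hindered biaryl, with the ring planes held well apart at the start.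

What did the calculation find? Energies are gas-phase electronic energy, counted from the starting form. From the first minimum the turn takes a climb of 5.0 kcal/mol to the saddle point. One starting conformer stands behind the barrier. For the barrier the guess, 5.0 kcal/mol, equals what was computed. The end minus the start comes to 0.1 kcal/mol, and the two count as level.

And the shape along the way? The twist about C4-C6 goes from about 45° through 0° in the transition structure to about 50°. The forecast of 55° for the twist at the start was about 10° too wide. The torsion C7-C4-C6-N3 is 180° at the saddle point. C4-C6 passes from 1.47 Å through 1.48 Å in the transition state to 1.47 Å. In the first minimum the angle C4-C6-N3 is 123°, at the saddle point 125°, in the second minimum 123°.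

Where do the atoms meet? Where C7 passes C5, O2···H5 closes to 2.16 Å in the transition state. Where C9 passes N3, H9···C10 closes to 2.22 Å in the transition state. N3-C10 turns as well on the way. The potential was trained to match ωB97M-V with def2-TZVPD. One limit remains for you to keep in mind. A second flat form, C7 beside N3, was left out.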